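Which bonds have to be made and which broken, between which labelled atoms, in `CCO[C:3](=[CH2:2])[N-:1][N+:4]#[C:5]c1ccccc1>>CCO[C:3]1=[N:1][N:4]=[C:5](c2ccccc2)[CH2:2]1`? As drawn, from left to right, this step is a 1,5-electrocyclisation of an N-vinyl nitrile imine. One bond forms, C5-C2, and in the drawing no atom loses a neighbour. The other changes are changes of multiplicity along the same chain of atoms. The left side is `[CH2:2]=[C:3]([N-:1][N+:4]#[C:5]c1ccccc1)OCC`, an open-chain molecule with no net charge, written with a negative formal charge on N1 and a positive one on N4. The atoms C2, C3, N1, N4 and C5 stand in a row, with C2 and C5 at the two ends. C5 is bound to N4 by a triple bond and carries a phenyl group. C2 is a terminal methylene carbon with two hydrogens and no substituent, doubly bound to C3. C3 carries an ethoxy group. The right side is `CCO[C:3]1=[N:1][N:4]=[C:5](c2ccccc2)[CH2:2]1`, a five-membered ring with no formal charges, closed by C5-C2. C3-C2 drops to a single bond, which leaves C2 as a methylene carbon between C3 and C5. N1-C3 rises to a double bond. C5-N4 goes from a triple to a double bond, and the phenyl group now stands on a ring carbon. The formal charges on N1 and N4 are gone from the drawing. The geometries, the harmonic frequencies and the energies all come from one level, B3LYP-D3(BJ)/def2-SVP in the gas phase; throughout this class one molecule becomes another; a reaction energy here is the product side's energy less the reactant side's, taken between the reactant and the product, each at its lowest located minimum; each species counts as an ideal gas at 1 atm, 298.15 K. The correction of this step is +5.2 kcal/mol: its reaction energy is -45.7 kcal/mol in electronic energy and -40.5 kcal/mol in free energy. The correction splits into +1.1 kcal/mol from zero-point energy and thermal enthalpy and +4.1 kcal/mol from the entropy term. Across all classes, over 14,077 computed steps in which one molecule becomes another (none larger than 26 non-hydrogen atoms), the median correction is 0.0 kcal/mol, four in five from -1.7 kcal/mol to +2.8 kcal/mol; where no class is known, nothing is added to the electronic reaction energy; keep a margin of 2.8 kcal/mol. The 133 steps counted for this class have their median correction at +3.5 kcal/mol, and four in five of the corrections lie between +2.4 kcal/mol and +4.0 kcal/mol; the step told here stands over that range. Knowing the class sharpens the estimate: add 3.5 kcal/mol to the electronic reaction energy of a further step to reach the one in free energy, margin 1.1 kcal/mol, that range's farthest reach from its median; both margins are on the correction between the two kinds of energy, neither on the level's own error. Here the rule by the count of molecules leaves -45.7 kcal/mol as it stands, and the calculation gives -40.5 kcal/mol: a gap of 5.2 kcal/mol, outside that rule's margin of 2.8 kcal/mol. With the class known, -45.7 kcal/mol plus 3.5 kcal/mol comes to -42.2 kcal/mol, which leaves 1.7 kcal/mol to the computed -40.5 kcal/mol, outside the class's margin of 1.1 kcal/mol; here the class's rule comes nearer. With the geometries unchanged, a better level, ωB97M-V/def2-TZVP, gives this step an electronic reaction energy of -56.5 kcal/mol.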